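I start from the bonds in `[BH3-:6][NH3+:4].Brc1ccc([C:9](C2CC2)=[O:3])cc1>>[BH2:6][NH2:4].Brc1ccc([C@@H:9](C2CC2)[OH:3])cc1`. H4-O3 and H6-C9 form. H4-N4 and B6-H6 break. C9-O3 drops to a single bond. As drawn, from left to right, this step is a transfer of two hydrogens from an amine borane to a carbonyl group.

I read the left side next. In `[BH3-:6][NH3+:4]`, B6 holds H6 and N4 holds H4, with a formal minus on B6 and a formal plus on N4. B6 and N4 are bonded, so H6 and H4 start on neighbouring atoms. C9 and O3 are the carbonyl atoms of `[O:3]=[C:9](c1ccc(Br)cc1)C1CC1`, and C9 also carries a cyclopropyl ring and a para-bromophenyl ring. On the right, `[OH:3][C@@H:9](c1ccc(Br)cc1)C1CC1` is the alcohol, with the former H6 on C9 and the former H4 on O3. The other product, `[BH2:6][NH2:4]`, has B6 bonded to N4 and carries no formal charges.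

The geometries come from one optimisation at B3LYP-D3(BJ)/def2-SVP in gas phase: the saddle point and the minima on both sides. Each other level is a single point on those geometries. How high is the saddle point at each level? How far does the number differ when I swap the basis set? How far when I swap the functional? And what becomes of the reaction energy? The level is B3LYP-D3(BJ)/def2-SVP in the gas phase and the energies are given in electronic energy, unless something else is named; a barrier is counted from the separated molecules.

I take the shifts before the barriers. The basis set comes first, with the functional held fixed. Going from B3LYP-D3(BJ)/def2-SVP to B3LYP-D3(BJ)/def2-TZVP//B3LYP-D3(BJ)/def2-SVP, in electronic energy in the gas phase, raises the barrier, counted from the separated molecules, by 3.6 kcal/mol. Now I hold the basis set and change the functional. Going from B3LYP-D3(BJ)/def2-SVP to PBE0-D3(BJ)/def2-SVP//B3LYP-D3(BJ)/def2-SVP, in electronic energy in the gas phase, lowers the barrier, counted from the separated molecules, by 3.0 kcal/mol. One functional remains. Going from B3LYP-D3(BJ)/def2-SVP to ωB97X-D/def2-SVP//B3LYP-D3(BJ)/def2-SVP, in electronic energy in the gas phase, moves the barrier, counted from the separated molecules, by 0.9 kcal/mol, which counts as about the same.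

Now the barriers, in the same order. My reference is a 3.3 kcal/mol barrier in electronic energy above the separated molecules at B3LYP-D3(BJ)/def2-SVP in the gas phase. The next entry is a 6.9 kcal/mol barrier in electronic energy above the separated molecules at B3LYP-D3(BJ)/def2-TZVP//B3LYP-D3(BJ)/def2-SVP in the gas phase. Then the calculation has a 0.3 kcal/mol barrier in electronic energy above the separated molecules at PBE0-D3(BJ)/def2-SVP//B3LYP-D3(BJ)/def2-SVP in the gas phase, and beside it a 12.1 kcal/mol barrier in electronic energy above the complex of the two partners at PBE0-D3(BJ)/def2-SVP//B3LYP-D3(BJ)/def2-SVP in the gas phase. One caution: in a basis of this size each partner borrows the other's basis functions once the two are close, which lowers the complex and the transition state by a few kcal/mol against the separated molecules (basis-set superposition). I leave that level there and move on to the last functional. The saddle point now carries a 4.2 kcal/mol barrier in electronic energy above the separated molecules at ωB97X-D/def2-SVP//B3LYP-D3(BJ)/def2-SVP in the gas phase.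

Now the reaction energies, in the same order again. I begin with a reaction energy of -13.2 kcal/mol in electronic energy between the separate, relaxed molecules of the two sides at B3LYP-D3(BJ)/def2-SVP in the gas phase. Then comes a reaction energy of -13.9 kcal/mol in electronic energy between the separate, relaxed molecules of the two sides at B3LYP-D3(BJ)/def2-TZVP//B3LYP-D3(BJ)/def2-SVP in the gas phase. Next stands a reaction energy of -13.8 kcal/mol in electronic energy between the separate, relaxed molecules of the two sides at PBE0-D3(BJ)/def2-SVP//B3LYP-D3(BJ)/def2-SVP in the gas phase. The series closes with a reaction energy of -16.0 kcal/mol in electronic energy between the separate, relaxed molecules of the two sides at ωB97X-D/def2-SVP//B3LYP-D3(BJ)/def2-SVP in the gas phase.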